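`C/[N+:4]([O-:7])=[CH:9]/C1CC1.CS[C:6]#[C:3]C`

What does changing the group on C6 do to the barrier of this nitrone and alkyne cycloaddition?

Start with the drawing. The nitrone `C/[N+:4]([O-:7])=[CH:9]/C1CC1` is the same in all four members: N4 carries a methyl group and the oxygen O7, and C9 carries a hydrogen and a cyclopropyl ring. The alkyne partner has C3 carrying a plain methyl group and C6 carrying the group that varies, as in `CS[C:6]#[C:3]C`. The whole change for the methylthio member is drawn as `C/[N+:4]([O-:7])=[CH:9]/C1CC1.CS[C:6]#[C:3]C>>CS[C:6]1=[C:3](C)[O:7][N:4](C)[C@H:9]1C1CC1`.

Every member does the same thing. C9-C6 forms and O7-C3 forms, and the reacting atoms C9, C6, C3, O7 and N4 make a ring of five atoms at the transition state. On the way C9-N4 drops to a single bond and C6-C3 drops to a double bond. The product is a five-membered ring, `CS[C:6]1=[C:3](C)[O:7][N:4](C)[C@H:9]1C1CC1`, in which N4 and O7 are bonded to each other.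

Now look at what sits on C6, the carbon that meets C9. The four partners fall into two pairs. In the methylthio and methoxy partners, `C[C:3]#[C:6]SC` and `C[C:3]#[C:6]OC`, a heteroatom stands directly on C6: sulfur in one, oxygen in the other. In `C[C:3]#[C:6]CC` and `C[C:3]#[C:6]CO` a carbon stands on C6: the ethyl member has a plain alkyl chain, and the hydroxymethyl member carries a hydroxyl group on that carbon.

Here is what a forecaster expected from the structures alone. The forecaster reasoned that the ethyl and hydroxymethyl alkynes would be nearly unpolarized. It expected ordinary frontier-orbital overlap to govern those two barriers. It thought that the hydroxymethyl group would withdraw mildly by induction and help the main orbital interaction with the nitrone. The forecaster pictured its hydroxyl reaching toward O7 and organizing the transition state. The forecaster expected that hydroxymethyl would have the lowest barrier, and that ethyl would stand just above it.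

The forecaster reasoned that oxygen or sulfur on C6 would polarize the triple bond strongly. It thought that C6 would be the electron-poor end and that C3 would be the nucleophilic end. The forecaster judged that pairing electrophilic C9 with C6 and nucleophilic O7 with C3 would be mismatched. It expected that these two barriers would stand above the alkyl cases. The forecaster argued that methoxy would polarize the bond most and make the mismatch worst. It reasoned that methylthio would donate less and that soft sulfur would carry the developing charge at C6 with a smaller penalty.

A word on the energies: what follows is electronic energy at ωB97M-V/def2-TZVP on geometries from B3LYP-D3(BJ)/def2-SVP in the gas phase, with each barrier counted from the separated molecules, wherever nothing else is named.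

The blind forecast that the barriers would rise in the order the hydroxymethyl member, the ethyl member, the methylthio member and the methoxy member does not hold: in rising order of the barrier in electronic energy above the separated molecules at ωB97M-V/def2-TZVP//B3LYP-D3(BJ)/def2-SVP in the gas phase: the methylthio member, 11.0 kcal/mol; the hydroxymethyl member, 13.3 kcal/mol, and the methoxy member, 13.9 kcal/mol, about the same; the ethyl member, 15.5 kcal/mol.

The four members cover a range of 4.5 kcal/mol between the lowest and the highest value of the barrier in electronic energy above the separated molecules at ωB97M-V/def2-TZVP//B3LYP-D3(BJ)/def2-SVP in the gas phase in the series.

Which other quantity changes from member to member? Take the reaction energy.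

In rising order of the reaction energy in electronic energy between the separate, relaxed molecules of the two sides at ωB97M-V/def2-TZVP//B3LYP-D3(BJ)/def2-SVP in the gas phase: the methoxy member, -54.7 kcal/mol; the methylthio member, -52.2 kcal/mol, and the hydroxymethyl member, -51.5 kcal/mol, about the same; the ethyl member, -48.5 kcal/mol.

Then come the two new bonds at the transition state, as distances. For the carbon-carbon contact, in rising order of the length of C9-C6 at the transition state: the methoxy member, 2.14 Å; the ethyl member, 2.20 Å, and the hydroxymethyl member, 2.22 Å, about the same; the methylthio member, 2.26 Å. For the contact at the oxygen end, in rising order of the length of O7-C3 at the transition state: the methylthio member, 2.07 Å; the hydroxymethyl member, 2.11 Å, and the ethyl member, 2.14 Å, about the same; the methoxy member, 2.24 Å.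

How far has each bond come? By bond order is meant the Wiberg bond order in the IAO basis, at B3LYP-D3(BJ)/def2-SVP. The transition state is early in all four members. C9-C6 stands at 30% of its change in bond order at the transition state of the methylthio member, and O7-C3 stands at 30% of its change in bond order. Put in a single clause, at the transition state of the methylthio member, O7-C3 and C9-C6 are about equally far along. Turn to the methoxy partner, where C9-C6 stands at 34% of its change in bond order at the transition state of the methoxy member, and O7-C3 stands at 26% of its change in bond order. Then the ethyl partner: C9-C6 stands at 34% of its change in bond order at the transition state of the ethyl member, and O7-C3 stands at 29% of its change in bond order. Then, for the hydroxymethyl partner, C9-C6 stands at 33% of its change in bond order at the transition state of the hydroxymethyl member, and O7-C3 stands at 29% of its change in bond order.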